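You start with the drawing, and with the groups on and next to the reacting carbon: `CCOC(=O)C[C@:1]1([O:3]CC)[N:6]=[N:5]1>>CCOC(=O)C[C:1][O:3]CC.[N:6]#[N:5]`. The step drawn here, read from left to right, is a loss of dinitrogen from a diazirine to a carbene. What does C1 carry in the reactant? Four bonds: two into the ring, to N6 and N5, one to O3 of an ethoxy group, and one to a methylene carbon. That methylene carbon is in turn bonded to the carbonyl carbon of an ethyl ester group, which places the ester one carbon away from C1. The ring has three atoms, C1, N5 and N6, with a double bond between the two nitrogens, and neither nitrogen bears any other group. Which bonds have to change? You can read them off the drawing: C1-N6 breaks and C1-N5 breaks, and with those two bonds lost the ring is gone. And the nitrogens? N6-N5, drawn double in the ring, is drawn triple in the dinitrogen that leaves. What is new on the other side? C1 is now the carbene carbon, bearing just two substituents, O3 and the methylene carbon. Counted from the reactant at its lowest located minimum: electronic energies, gas phase, geometries from B3LYP-D3(BJ)/def2-SVP throughout. At B3LYP/def2-SVP this step's barrier is 28.7 kcal/mol, at B3LYP-D3(BJ)/def2-SVP 27.0 kcal/mol: a move by -1.7 kcal/mol. For that change the class's median is -0.2 kcal/mol over 57 steps computed alike; eight of ten lie between -0.9 kcal/mol and +0.7 kcal/mol; this step lies under the lower end of that span. A small median move, -0.2 kcal/mol: the allowance is what to mind; what carries over to a next step computed alike is the barrier at B3LYP/def2-SVP plus the class's median, with an allowance of 0.9 kcal/mol, as an estimate of the barrier at B3LYP-D3(BJ)/def2-SVP: in the class itself that held for eight of ten or more of the steps. If nothing is added, this step's barrier at B3LYP/def2-SVP is 1.7 kcal/mol off the one at B3LYP-D3(BJ)/def2-SVP; once the median is added the distance is 1.5 kcal/mol (the sum: 28.5 kcal/mol): outside the allowance. This step does not belong to the 57 steps counted.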